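The task is to follow the reaction of `[N-]=[N+]=Nc1cccc(Cl)c1` with `CS(=O)(=O)C#N` along its path and to state where its transition state lies and how high it stands.

In `Clc1cccc([N:4]=[N+:6]=[N-:9])c1` a chain of three nitrogens hangs on a benzene ring. N4 is bonded to that ring, which carries a chlorine atom at the meta position; N6 is the central nitrogen with a formal positive charge, and N9 is the terminal nitrogen with a formal negative charge. In `CS(=O)(=O)[C:7]#[N:3]` the carbon C7 bears a methylsulfonyl group and is joined by a triple bond to the terminal nitrogen N3. The sulfur of that group carries two oxygens and a methyl group.

The reaction as drawn is `Clc1cccc([N:4]=[N+:6]=[N-:9])c1.CS(=O)(=O)[C:7]#[N:3]>>CS(=O)(=O)[c:7]1[n:4](-c2cccc(Cl)c2)[n:6][n:9][n:3]1`. As drawn, from left to right, this step is a 1,3-dipolar cycloaddition of an organic azide to a nitrile. Two bonds form: N4-C7, which joins the carbon bearing the sulfonyl group to the nitrogen bearing the benzene ring, and N9-N3, which joins the two terminal nitrogens. The drawn product contains a ring of five atoms, one carbon and four nitrogens. Its two substituents stand on neighbouring ring atoms, the sulfonyl group on C7 and the chlorinated benzene ring on N4.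

What is still open needs the calculation. Throughout, the level is B3LYP-D3(BJ)/def2-SVP in the gas phase and the energies are given in electronic energy, unless something else is named; a barrier is counted from the complex of the two partners. Charges are IAO charges and bond orders are Wiberg bond orders in the IAO basis. The path has a single stage.

Where on the path does the transition state lie? The transition state comes at 43% of the stretch of the path in which the bonds change. The atoms to look at there are N4, C7, N9 and N3: at 43% of the stretch of the path in which the bonds change the electronic energy at B3LYP-D3(BJ)/def2-SVP in the gas phase is 18.0 kcal/mol above the complex of the two partners, with N4-C7 at 1.88 Å (bond order 0.44), N9-N3 at 2.21 Å (0.29). How high is the barrier to making N4-C7 and N9-N3? The calculation gives an 18.0 kcal/mol barrier in electronic energy above the complex of the two partners at B3LYP-D3(BJ)/def2-SVP in the gas phase. Beside it stands a 22.4 kcal/mol barrier in electronic energy above the complex of the two partners at ωB97M-V/def2-TZVP//B3LYP-D3(BJ)/def2-SVP in the gas phase. How far have N4-C7 and N9-N3, taken as a pair, gone in bond order at the transition state? The two forming bonds have made 28% of their change in bond order at the transition state, on average: by that measure (under 40% early, over 60% late) it is early; where it lies on the way, in per cent of the stretch, is another measure.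

N4-C7 and N9-N3 are again the bonds to read at the next point: at 96% of the stretch of the path in which the bonds change the electronic energy at B3LYP-D3(BJ)/def2-SVP in the gas phase is 20.6 kcal/mol below the complex of the two partners, with N4-C7 at 1.40 Å (bond order 1.17), N9-N3 at 1.47 Å (1.14). The point at 96% of that stretch is not the path's end: its energy stands 9.1 kcal/mol above the minimum at the product end of the path. The step as a whole has a reaction energy of -29.7 kcal/mol in electronic energy between the minima at the two ends of the path at B3LYP-D3(BJ)/def2-SVP in the gas phase.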